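Two substituents mark out this step, `COC(=O)[C:8]1=[C:1](c2cccc(Cl)c2)[CH2:3][N:2]=[N:6][CH2:7]1>>COC(=O)[C:8]([C:1](c1cccc(Cl)c1)=[CH2:3])=[CH2:7].[N:2]#[N:6]`, and both can be read straight off the drawing. The methyl ester group sits on C8, and a chlorophenyl group, its chlorine meta to the point of attachment, sits on C1. C1 and C8 are the two carbons of the ring's carbon-carbon double bond. Next to them stand two methylene groups: C3 is attached to C1, and C7 is attached to C8. Each methylene carbon carries one nitrogen, N2 on C3 and N6 on C7, and N2 and N6 are joined by a double bond. The ring of `COC(=O)[C:8]1=[C:1](c2cccc(Cl)c2)[CH2:3][N:2]=[N:6][CH2:7]1` has six atoms, in the order C8, C1, C3, N2, N6, C7. Its two halves differ: one carries the ester group, the other the chlorophenyl group.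

Across the arrow stand the open-chain diene `[CH2:7]=[C:8]([C:1](=[CH2:3])c1cccc(Cl)c1)C(=O)OC` and the nitrogen molecule `[N:2]#[N:6]`. What has to change can be counted from these structures. C3-N2 breaks and C7-N6 breaks. C3-C1 rises to a double bond, C8-C7 rises to a double bond, and C1-C8 drops to a single bond. The N6-N2 bond becomes the triple bond of the departing nitrogen molecule. Two bonds break and none forms, and the other four ring bonds only change their order. The ester group stays on C8 and the chlorophenyl group stays on C1, which makes C1 and C8 the two inner carbons of the diene and C3 and C7 its methylene ends. The drawing gives neither the timing of the two breaks nor the height of the barrier, and only the height is taken up in this discussion. How high is the barrier to losing the nitrogen molecule?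

Each number in a solvent rests on single points at the gas-phase geometries, in electronic energy at B3LYP-D3(BJ)/def2-SVP, and is set against the gas phase; the barrier is counted from the minimum at the reactant end of the path; up to 0.5 kcal/mol counts as about the same. The calculation arrives at a barrier of 10.0 kcal/mol in the gas phase for this step. In acetonitrile the conductor-like model raises the barrier by 2.1 kcal/mol and SMD raises it by 3.0 kcal/mol. In toluene the conductor-like model raises the barrier by 1.2 kcal/mol and SMD raises it by 1.7 kcal/mol. In the conductor-like model the barrier comes out 0.9 kcal/mol higher in acetonitrile than in toluene. By charge is meant the IAO charge. The labelled atoms are the ring atoms as drawn, C1, C3, N2, N6, C7 and C8: at them C3-N2 and C7-N6 break, C3-C1 and C8-C7 rise to double bonds, C1-C8 drops to a single bond and N6-N2 becomes a triple bond. At the transition state the labelled atoms bear about as much charge, signs aside, as at the reactant end of the path. Take 100 steps computed alike whose labelled atoms bear about as much charge, signs aside, at the transition state: acetonitrile in the conductor-like model lowers the barrier in 46 of them, leaves it about the same in 36 and raises it in 18; this step is among the 18 with the higher barrier; in SMD acetonitrile raises this step's barrier.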